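`COC(=O)[C:8]1=[C:7](c2ccc(Br)cc2)[C@H:2]2O[C@@H:5]1[CH:1]=[CH:3]2`

A: C8 carries the ester group and C7 the bromophenyl group, and these two carbons share a double bond. C2 is bonded to C7 and C5 to C8; each of these bridgehead carbons bears one hydrogen and the ring oxygen. C1 and C3 share the other double bond and carry hydrogen alone.

B: And the whole step, as drawn?

A: The step is `COC(=O)[C:8]1=[C:7](c2ccc(Br)cc2)[C@H:2]2O[C@@H:5]1[CH:1]=[CH:3]2>>COC(=O)[c:8]1[c:7](-c2ccc(Br)cc2)[cH:2]o[cH:5]1.[CH:3]#[CH:1]`. As drawn, from left to right, this step is a retro-Diels-Alder loss of an alkyne from a 7-oxanorbornadiene to a furan.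

B: Which bonds have to change?

A: C2-C3 breaks and C5-C1 breaks. C2-C7 and C8-C5 gain double-bond character, C7-C8 drops to a single bond, and C1-C3 ends as the triple bond of the acetylene.

B: On which structures do the energies rest?

A: The saddle point and the minima on both sides were optimised at B3LYP-D3(BJ)/def2-SVP in the gas phase. Every other level here is a single point on those structures.

B: Then the open questions are these. How high is the barrier at each level? What does the reaction energy come to at each? And how far does each single point stand from the level of the optimisation?

A: Barriers are counted from the reactant at its lowest located minimum; unless something else is named they are given in electronic energy, in the gas phase, at B3LYP-D3(BJ)/def2-SVP. The calculation gives a barrier of 40.1 kcal/mol in electronic energy above the reactant at its lowest located minimum at B3LYP-D3(BJ)/def2-SVP in the gas phase.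

B: What comes out at PBE0-D3(BJ)/def2-SVP?

A: That single point comes to a barrier of 45.5 kcal/mol in electronic energy above the reactant at its lowest located minimum at PBE0-D3(BJ)/def2-SVP//B3LYP-D3(BJ)/def2-SVP in the gas phase.

B: And at PBE0-D3(BJ)/def2-TZVP?

A: This single point returns a barrier of 43.9 kcal/mol in electronic energy above the reactant at its lowest located minimum at PBE0-D3(BJ)/def2-TZVP//B3LYP-D3(BJ)/def2-SVP in the gas phase.

B: And the two remaining single points?

A: One of them yields a barrier of 39.6 kcal/mol in electronic energy above the reactant at its lowest located minimum at M06-2X/def2-TZVP//B3LYP-D3(BJ)/def2-SVP in the gas phase. Next stands a barrier of 42.9 kcal/mol in electronic energy above the reactant at its lowest located minimum at ωB97M-V/def2-TZVP//B3LYP-D3(BJ)/def2-SVP in the gas phase.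

B: Now the reaction energies, from the reactant to the furan and the acetylene as separate molecules.

A: Starting at the level of the optimisation, the step carries a reaction energy of 19.4 kcal/mol in electronic energy between the separate, relaxed molecules of the two sides at B3LYP-D3(BJ)/def2-SVP in the gas phase. Next comes a reaction energy of 28.4 kcal/mol in electronic energy between the separate, relaxed molecules of the two sides at PBE0-D3(BJ)/def2-SVP//B3LYP-D3(BJ)/def2-SVP in the gas phase. Beside it stands a reaction energy of 24.8 kcal/mol in electronic energy between the separate, relaxed molecules of the two sides at PBE0-D3(BJ)/def2-TZVP//B3LYP-D3(BJ)/def2-SVP in the gas phase. The remaining two entries are a reaction energy of 14.6 kcal/mol in electronic energy between the separate, relaxed molecules of the two sides at M06-2X/def2-TZVP//B3LYP-D3(BJ)/def2-SVP in the gas phase and a reaction energy of 18.6 kcal/mol in electronic energy between the separate, relaxed molecules of the two sides at ωB97M-V/def2-TZVP//B3LYP-D3(BJ)/def2-SVP in the gas phase.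

B: Back to the barrier, in the same order. What separates the first single point from the level of the optimisation?

A: Going from B3LYP-D3(BJ)/def2-SVP to PBE0-D3(BJ)/def2-SVP//B3LYP-D3(BJ)/def2-SVP, in electronic energy in the gas phase, raises the barrier, counted from the reactant at its lowest located minimum, by 5.5 kcal/mol.

B: And the next basis set?

A: Going from B3LYP-D3(BJ)/def2-SVP to PBE0-D3(BJ)/def2-TZVP//B3LYP-D3(BJ)/def2-SVP, in electronic energy in the gas phase, raises the barrier, counted from the reactant at its lowest located minimum, by 3.8 kcal/mol.

B: The third single point?

A: Going from B3LYP-D3(BJ)/def2-SVP to M06-2X/def2-TZVP//B3LYP-D3(BJ)/def2-SVP, in electronic energy in the gas phase, moves the barrier, counted from the reactant at its lowest located minimum, by 0.5 kcal/mol, which counts as about the same.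

B: And the fourth?

A: Going from B3LYP-D3(BJ)/def2-SVP to ωB97M-V/def2-TZVP//B3LYP-D3(BJ)/def2-SVP, in electronic energy in the gas phase, raises the barrier, counted from the reactant at its lowest located minimum, by 2.8 kcal/mol.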